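Look at what sits on and beside the reacting atoms in `N1[O:3][CH:2]1[CH2:6][OH:1]>>N1[O:3][CH2:6][CH:2]1[OH:1]`: a hydroxyl group on a methylene carbon, and that methylene carbon attached to a ring. Two carbon-oxygen bonds form and two carbon-oxygen bonds break: this pattern the step shares with the other members of its class, steps that start from one molecule, all from two public data sets, all recomputed alike. Membership goes by the changing bonds and by which of them share an atom, not by what else the molecule bears; the largest member has 9 non-hydrogen atoms. What is the reactant, then? It is a three-membered ring made of a nitrogen bearing one hydrogen, the oxygen O3 and the carbon C2. You find one hydrogen on C2 and, outside the ring, the methylene carbon C6. C6 carries the hydroxyl oxygen O1 and two hydrogens. Where are the oxygens as drawn? O3 is bonded to C2, O1 is bonded to C6, and C2 and C6 are neighbours. Each oxygen exchanges its carbon for the other one. C2-O3 breaks, which opens the ring. C6-O1 breaks as well, in the same step. C2-O1 forms, and C6-O3 is the new bond that closes a ring again. At the saddle point C2, O1, C6 and O3 form a ring of four atoms. And what do you get? The product, `[OH:1][CH:2]1[CH2:6][O:3]N1`, is a four-membered ring of nitrogen, O3, C6 and C2, with the hydroxyl group now on C2 and C6 a methylene carbon of the ring. Geometries from B3LYP-D3(BJ)/def2-SVP; on them electronic energies in the gas phase, barriers from the minimum at the reactant end of the path. The barrier of this step: 82.2 kcal/mol at B3LYP/def2-SVP; 81.6 kcal/mol at B3LYP-D3(BJ)/def2-SVP; the move, -0.6 kcal/mol. For that change the class's median is -0.3 kcal/mol over 127 steps computed alike; eight of ten lie between -0.6 kcal/mol and 0.0 kcal/mol; this step lies at the lower edge of that span. The class's median move, -0.3 kcal/mol, is small: what counts on a next step of this class computed alike is the allowance: the barrier at B3LYP/def2-SVP with the median added came within 0.3 kcal/mol of the barrier at B3LYP-D3(BJ)/def2-SVP in eight of ten or more of these steps. Taken as it is, this step's barrier at B3LYP/def2-SVP misses the one at B3LYP-D3(BJ)/def2-SVP by 0.6 kcal/mol; with the median added it reads 81.9 kcal/mol and misses by 0.3 kcal/mol: within the allowance. This step is one of the 127 steps counted.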